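`C[N+:8](=[CH2:6])[N-:2]C(=O)C(F)(F)F.C/[CH:7]=[CH:9]\CC#N`

The bonds you have to make are C6-C7 and N2-C9, in this reaction: `C[N+:8](=[CH2:6])[N-:2]C(=O)C(F)(F)F.C/[CH:7]=[CH:9]\CC#N>>C[N:8]1[CH2:6][C@H:7](C)[C@H:9](CC#N)[N:2]1C(=O)C(F)(F)F`. The step drawn here, read from left to right, is a 1,3-dipolar cycloaddition of an azomethine imine to an alkene. And what about bonds to break? None goes outright: C6-N8 drops to a single bond, and C7-C9 drops to a single bond.

What stands on the left? The dipole is a chain of three atoms, C6, N8 and N2. C6 is a methylene end, doubly bonded to N8. N8 carries a methyl group and the formal positive charge. N2 carries the formal negative charge and a trifluoroacetyl group, bound through its carbonyl carbon. The partner is an open-chain nitrile with a cis double bond between C7 and C9, and each of these two carbons carries one hydrogen. C7 also carries a methyl group, and C9 a cyanomethyl group.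

Which end meets which? The methylene end C6 meets the methyl-bearing C7, and N2 meets C9, the carbon with the cyanomethyl group.

And what stands on the right? You have one neutral molecule, a saturated five-membered ring whose atoms run N8, C6, C7, C9, N2 and back to N8. Neither nitrogen carries a formal charge now. C7 and C9 are stereocentres, each drawn with a defined configuration.

A reaction energy is the difference between the separate, relaxed molecules of the two sides; both levels are run on one set of geometries, from B3LYP-D3(BJ)/def2-SVP; the energies are electronic, in the gas phase. For this step the calculation gives a reaction energy of -45.8 kcal/mol at B3LYP-D3(BJ)/def2-SVP and of -35.6 kcal/mol at B3LYP-D3(BJ)/def2-TZVP; that is a shift of +10.2 kcal/mol. Among the 238 steps counted for this class, the shift has a median of +8.8 kcal/mol, eight of ten from +8.0 kcal/mol to +10.1 kcal/mol; among those counted, this step lies over that span. With a further step of this class in hand, add 8.8 kcal/mol to the value at B3LYP-D3(BJ)/def2-SVP, and the result estimates its reaction energy at B3LYP-D3(BJ)/def2-TZVP, allowing 1.3 kcal/mol, that span's farthest reach from its median; the margin is on the shift between the two levels alone, not on how accurate either level is. On this step: -45.8 kcal/mol plus 8.8 kcal/mol gives -37.0 kcal/mol; at B3LYP-D3(BJ)/def2-TZVP the calculation gives -35.6 kcal/mol, 1.4 kcal/mol away, outside the margin. With the geometries unchanged, a better level, ωB97M-V/def2-TZVP, gives this step a reaction energy of -46.4 kcal/mol.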